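`C[N:4]=[O:2].[NH2:9][NH:8][OH:6]`

At the saddle point of this step the reacting atoms form a ring of six atoms: N4, O2, H9, N9, N8 and O6. Around this ring, O6 stands between N8 and N4, and H9 stands between N9 and O2. In `C[N:4]=[O:2]`, N4 carries the methyl group and a double bond to O2; in `[NH2:9][NH:8][OH:6]`, a chain runs from the amino nitrogen N9 through N8 to the hydroxyl oxygen O6. Two bonds form, N4-O6 and O2-H9, and two break, N9-H9 and N8-O6. N4-O2 drops to a single bond, and N8-N9 rises to a double bond. The hydroxyl group passes from N8 to N4, H9 passes from N9 to O2, and the products are `C[N:4]([OH:2])[OH:6]`, with two hydroxyl groups on N4, and `[H]/N=N\[H]`.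

The saddle point and the minima on both sides were optimised at B3LYP-D3(BJ)/def2-SVP in the gas phase; every other level here is a single point on those structures. How high does the saddle point lie above the separated molecules? What energy separates the two sides of the step? And how far do these numbers differ from one level to the next?

What follows is electronic energy at B3LYP-D3(BJ)/def2-SVP in the gas phase wherever nothing else is named, with each barrier counted from the separated molecules. The calculation assigns the step a 32.5 kcal/mol barrier in electronic energy above the separated molecules at B3LYP-D3(BJ)/def2-SVP in the gas phase. For the two sides of the step it gives a reaction energy in electronic energy between the separate, relaxed molecules of the two sides at B3LYP-D3(BJ)/def2-SVP in the gas phase that comes to 2.0 kcal/mol.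

A single point that leaves out the dispersion term comes next. This level yields a 37.0 kcal/mol barrier in electronic energy above the separated molecules at B3LYP/def2-SVP//B3LYP-D3(BJ)/def2-SVP in the gas phase, along with a reaction energy in electronic energy between the separate, relaxed molecules of the two sides at B3LYP/def2-SVP//B3LYP-D3(BJ)/def2-SVP in the gas phase that comes to 2.4 kcal/mol. At B3LYP-D3(BJ)/def2-SVP, in electronic energy, the D3(BJ) dispersion term lowers the barrier, counted from the separated molecules, by 4.4 kcal/mol.

Two further levels differ from the geometry's own in both functional and basis set. One of them yields a 48.2 kcal/mol barrier in electronic energy above the separated molecules at M06-2X/def2-TZVP//B3LYP-D3(BJ)/def2-SVP in the gas phase, along with a reaction energy in electronic energy between the separate, relaxed molecules of the two sides at M06-2X/def2-TZVP//B3LYP-D3(BJ)/def2-SVP in the gas phase that comes to -0.2 kcal/mol. Set against B3LYP-D3(BJ)/def2-SVP, M06-2X/def2-TZVP//B3LYP-D3(BJ)/def2-SVP raises the barrier, counted from the separated molecules, by 15.7 kcal/mol, both in electronic energy in the gas phase. The other yields a 45.8 kcal/mol barrier in electronic energy above the separated molecules at ωB97M-V/def2-TZVP//B3LYP-D3(BJ)/def2-SVP in the gas phase, along with a reaction energy in electronic energy between the separate, relaxed molecules of the two sides at ωB97M-V/def2-TZVP//B3LYP-D3(BJ)/def2-SVP in the gas phase that comes to 0.6 kcal/mol. Set against B3LYP-D3(BJ)/def2-SVP, ωB97M-V/def2-TZVP//B3LYP-D3(BJ)/def2-SVP raises the barrier, counted from the separated molecules, by 13.3 kcal/mol, both in electronic energy in the gas phase.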